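Which bonds have to be made and broken in `C[C:9](=O)[O:6]/[CH:2]=[CH:4]\[C:8](c1ccc([N+](=O)[O-])cc1)=[O:7]>>C[C:9](=O)[O:7]/[C:8](c1ccc([N+](=O)[O-])cc1)=[CH:4]\[CH:2]=[O:6]`? O7-C9 forms and O6-C9 breaks.

As drawn, from left to right, this step is a 1,5-shift of an acyl group between the two oxygens of an enol ester of a 1,3-dicarbonyl compound.

What is the starting molecule? It is an acetate ester of an enol. C9 is the acetyl carbon: it carries a methyl group and a carbonyl oxygen, and its single bond to O6 joins the acetyl group to the rest of the molecule. O6 stands on C2, and a double bond joins C2 to C4. C2 and C4 each carry one hydrogen. C4 is joined to the ketone carbon C8, which has O7 as its carbonyl oxygen and a benzene ring as its other substituent. That ring carries a nitro group at the position opposite C8. As drawn, O6 and C8 stand on the same side of the double bond between C2 and C4.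

What links the two oxygens? Three carbons do: C2, C4 and C8, in that order from O6 to O7. The acetyl group stands at the O6 end of this chain, and O7 at the other end is a bare carbonyl oxygen.

Which other bonds change? C8-C4 rises to a double bond. C2-O6 rises to a double bond. O7-C8 drops to a single bond. C4-C2 drops to a single bond.

What is new in the product? It is again an enol ester, with the acetyl group on O7 and an aldehyde group at C2. As drawn, O7 and C2 stand on the same side of the new double bond C8-C4.

Both barriers count from the reactant at its lowest located minimum, at B3LYP-D3(BJ)/def2-SVP in the gas phase, with geometries and harmonic frequencies of that level; in this class one molecule passes through the saddle point. The energy that vibrations keep at absolute zero, the zero-point energy, differs between starting point and saddle point: that difference is added. A correction of -0.5 kcal/mol leads from 13.5 kcal/mol in electronic energy to 13.0 kcal/mol with zero-point energy. 213 reactions of the class are counted: their median correction is -0.5 kcal/mol, and four of five run from -0.9 kcal/mol to -0.3 kcal/mol. A margin of 0.4 kcal/mol around the electronic barrier less 0.5 kcal/mol took in at least four in five of these reactions: keep it for a further reaction. For this reaction the median correction gives 13.0 kcal/mol, the computed barrier 13.0 kcal/mol: a gap of 0.0 kcal/mol, inside the margin.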